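I need two new bonds in `Cl[C:9]1=[CH:8]C[CH:6]=[CH:3]1.C[CH:5]=[S:7]>>C[C@H:5]1[C@H:8]2C[C@H:6]([CH:3]=[C:9]2Cl)[S:7]1`: C8-C5 and C6-S7. I read the rest off the drawing. C5-S7 drops to a single bond. C8-C9 drops to a single bond, and so does C3-C6. C9-C3 rises to a double bond. The chlorine stays on C9 and the methyl group stays on C5. C5 and S7 end up as a bridge between C8 and C6 of the old five-membered ring.

As drawn, from left to right, this step is a hetero-Diels-Alder reaction of a diene with a thiocarbonyl compound.

The transition state is exo, and its reacting atoms form a ring of six atoms. I commit to that saddle point and ask about its height. How high is the climb? Which kind of energy do I quote? Where do I start the count?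

Here the level is ωB97M-V/def2-TZVP//B3LYP-D3(BJ)/def2-SVP in the gas phase, energies are told in electronic energy and a barrier is measured from the separated molecules, save where something else is named.

I begin with the bare electronic energy, and the calculation gives a barrier of 6.5 kcal/mol at ωB97M-V/def2-TZVP//B3LYP-D3(BJ)/def2-SVP in the gas phase, in electronic energy, above the separated molecules. Next I add the vibrational ground state, which brings me to a barrier of 8.6 kcal/mol at ωB97M-V/def2-TZVP//B3LYP-D3(BJ)/def2-SVP in the gas phase, in electronic energy with zero-point energy, above the separated molecules. Enthalpy is my next stop, and there I find a barrier of 7.8 kcal/mol at ωB97M-V/def2-TZVP//B3LYP-D3(BJ)/def2-SVP in the gas phase, in enthalpy, above the separated molecules.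

Next comes the quantity that enters the rate constant: the reversible work of carrying the reactants up to the saddle point at fixed temperature and pressure. The harmonic treatment comes with a barrier of 21.4 kcal/mol at ωB97M-V/def2-TZVP//B3LYP-D3(BJ)/def2-SVP in the gas phase, in free energy (harmonic, 1 atm), above the separated molecules. I turn to the low modes and note a barrier of 21.7 kcal/mol at ωB97M-V/def2-TZVP//B3LYP-D3(BJ)/def2-SVP in the gas phase, in free energy (low modes after Grimme, 1 atm), above the separated molecules. The standard state is my last switch. The harmonic route then has a barrier of 19.5 kcal/mol at ωB97M-V/def2-TZVP//B3LYP-D3(BJ)/def2-SVP in the gas phase, in free energy (harmonic, 1 M), above the separated molecules. The low-mode route has a barrier of 19.8 kcal/mol at ωB97M-V/def2-TZVP//B3LYP-D3(BJ)/def2-SVP in the gas phase, in free energy (low modes after Grimme, 1 M), above the separated molecules.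

So far I have counted from the separated molecules. What about the complex at the reactant end of the path? From that minimum the calculation has a barrier of 10.7 kcal/mol at ωB97M-V/def2-TZVP//B3LYP-D3(BJ)/def2-SVP in the gas phase, in electronic energy, above the complex of the two partners. I stay with that minimum and take a barrier of 15.1 kcal/mol at ωB97M-V/def2-TZVP//B3LYP-D3(BJ)/def2-SVP in the gas phase, in free energy (harmonic, 1 M), above the complex of the two partners. How far apart do the two zeros lie? Counted from the complex of the two partners the barrier in electronic energy at B3LYP-D3(BJ)/def2-SVP in the gas phase is 6.7 kcal/mol higher than counted from the separated molecules. The depth of the complex is no sharp number here: in a double-zeta basis close partners borrow each other's basis functions, and that lowers both the complex and the transition state by a few kcal/mol against the separated molecules.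

Where does the step lead? I go to the far end, the bridged product.

The step has a -24.0 kcal/mol reaction energy at B3LYP-D3(BJ)/def2-SVP in the gas phase, in electronic energy, between the minima at the two ends of the path.

The step also has a -28.5 kcal/mol reaction energy at ωB97M-V/def2-TZVP//B3LYP-D3(BJ)/def2-SVP in the gas phase, in electronic energy, between the minima at the two ends of the path.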